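`C[C@@H:1]1[CH:6]=[C:5](Cl)[CH2:2][S:3]1(=O)=O>>C/[CH:1]=[CH:6]/[C:5](Cl)=[CH2:2].O=[S:3]=O`

`C[C@@H:1]1[CH:6]=[C:5](F)[CH2:2][S:3]1(=O)=O>>C/[CH:1]=[CH:6]/[C:5](F)=[CH2:2].O=[S:3]=O`

The pair shown is made of two reactions of a single class: from left to right as drawn, a cheletropic loss of sulfur dioxide from a 3-sulfolene to a diene each time.

In the chloro member and the fluoro member alike, the left-hand side is a single molecule: a five-membered ring with one sulfur atom, two oxygens on that sulfur and a methyl group on a ring carbon. The right-hand side of each is two molecules, an open-chain diene and sulfur dioxide. C1-S3 and C2-S3 are gone on the right-hand side, where S3 stands in sulfur dioxide. C1-C6 rises to a double bond, C5-C2 rises to a double bond, and C6-C5 drops to a single bond. The one group changed is the halogen on C5: chlorine in the chloro member, fluorine in the fluoro member. On each side it sits directly on C5, an atom whose carbon-carbon bonds change. C5 is joined to C2, which loses its bond to S3, and C1 lies two bonds from C5, through C6.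

Which member has the lower, that is the more negative, reaction energy is said only for differences above 1.0 kcal/mol; a reaction energy is, for both members, the difference between the separate, relaxed molecules of the two sides, left-hand side subtracted from right-hand side; the reaction energies compared are electronic ones, for the gas phase; the same structures, those optimised at B3LYP-D3(BJ)/def2-SVP, are used at both levels.

The chloro member has a reaction energy of 14.2 kcal/mol at M06-2X/def2-TZVP, the fluoro member one of 12.3 kcal/mol; the fluoro member's reaction energy is the lower of the two, by 1.9 kcal/mol.

The reaction energies at ωB97M-V/def2-TZVP are 14.9 kcal/mol (the chloro member) and 13.1 kcal/mol (the fluoro member); the two differ by 1.8 kcal/mol, with the fluoro member the lower.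

Subtracting the chloro member's reaction energy from the fluoro member's gives the energy of a formal exchange: the fluoro member's reaction forwards, the chloro member's backwards.

The shifts from M06-2X/def2-TZVP to ωB97M-V/def2-TZVP are +0.7 kcal/mol (the chloro member) and +0.8 kcal/mol (the fluoro member); the difference was -1.9 kcal/mol and becomes -1.8 kcal/mol: a change of 0.1 kcal/mol.

Within the class (397 counted pairs from 293 reactions), one reaction energy shifts by 0.9 kcal/mol and a pair's difference by 0.2 kcal/mol (median sizes); in eight pairs out of ten the difference changes by 0.5 kcal/mol at most; for the 300 pairs that can be ranked at M06-2X/def2-TZVP, the ranking at ωB97M-V/def2-TZVP is the same in 285, reversed in none and too close to call in 15; this pair was itself counted.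

For a pair of the class that was not counted, carry the difference at M06-2X/def2-TZVP over unchanged; eight times out of ten the difference at ωB97M-V/def2-TZVP lies within 0.5 kcal/mol of that; of the 300 ranked pairs the ranking survives in 285; one reaction energy alone shifts by 0.9 kcal/mol in the median, at least double the 0.2 kcal/mol of a difference; whether either level is right in itself, these counts do not say.

For this pair the rule is off by 0.1 kcal/mol, a miss within the 0.5 kcal/mol that covers eight pairs in ten; and the fluoro member keeps the lower reaction energy from M06-2X/def2-TZVP to ωB97M-V/def2-TZVP.

How often such an estimate holds was counted on some computed cases of the class; for further cases it may hold less often.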